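Student: How does this five-membered ring come apart into an alkyne and a three-atom fragment, and where along the way does the energy top out?

Tutor: Start with what the drawing shows. The reactant is `C[c:5]1[n:9][n:6][o:7][cH:8]1`, a ring of five atoms. Going round it, C5 is joined to N9, N9 to N6, N6 to O7, O7 to C8, and C8 back to C5. C5 carries a methyl group; C8 carries a hydrogen. The two carbons sit next to each other, and the three heteroatoms form a chain that is tied to the carbons at each of its ends.

Now look at the products, `C[C:5]#[CH:8]` and `[N+:6](=[N-:9])=[O:7]`. The methyl group is still on C5 and the hydrogen still on C8, and the chain from N9 through N6 to O7 is still whole. So two ring bonds have to go. C5-N9 breaks, and C8-O7 breaks. The carbon pair leaves as one molecule and the heteroatom chain as the other. The whole reaction is `C[c:5]1[n:9][n:6][o:7][cH:8]1>>C[C:5]#[CH:8].[N+:6](=[N-:9])=[O:7]`, and the reacting atoms at the transition state are the five ring atoms themselves.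

That leaves several things open, and the drawing alone cannot settle them. How long are the two breaking bonds at points along the way? Do the changes come in one go or in separate phases? Where on the path is the top, and how high is it?

Two conventions come in here. For everything that follows, bond orders are Wiberg bond orders in the IAO basis. Also, energies are given in electronic energy at B3LYP-D3(BJ)/def2-SVP in the gas phase, unless something else is named, and a barrier is counted from the minimum at the reactant end of the path.

Follow the two ring bonds on the climb, reading for each its length and its bond order. The calculation finds that 26% into the stretch of the path in which the bonds change, the electronic energy at B3LYP-D3(BJ)/def2-SVP in the gas phase stands at 36.6 kcal/mol above the minimum at the reactant end of the path; C5-N9 is 1.61 Å long (bond order 0.94), C8-O7 is 1.71 Å long (0.82).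

What about the phases of the reaction? The calculation finds that along the path the bonds change in one stage. For each bond there is also a midpoint of its own: C5-N9 reaches half of its change at 50% of the stretch of the path in which the bonds change, and C8-O7 reaches half of its change at 43% of that stretch.

Where, then, is the top? According to the calculation, the transition state lies at 67% of that stretch. As a verdict on its character, judged by how far the bond changes have come, the transition state is late.

How high is that top? For the path itself the calculation gives a 67.8 kcal/mol barrier in electronic energy above the minimum at the reactant end of the path at B3LYP-D3(BJ)/def2-SVP in the gas phase. On the same geometries, a second treatment of the energy gives a 73.7 kcal/mol barrier in electronic energy above the minimum at the reactant end of the path at ωB97M-V/def2-TZVP//B3LYP-D3(BJ)/def2-SVP in the gas phase.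

Finally, step just past the top and look at the same two bonds again, now with the two fragments on their way apart. The calculation finds that 73% into the stretch of the path in which the bonds change, the electronic energy at B3LYP-D3(BJ)/def2-SVP in the gas phase stands at 67.1 kcal/mol above the minimum at the reactant end of the path; C5-N9 is 2.12 Å long (bond order 0.28), C8-O7 is 2.18 Å long (0.23).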